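Start with what sits around the reacting atoms in `CN(C[C:6](N)=[CH2:5])[CH2:4][NH2:8]`. C4 is a methylene carbon between two nitrogens: the tertiary nitrogen that also carries a methyl group, and the primary amine nitrogen N8. C4 bears H4, and N8 bears H8. On the other arm of the tertiary nitrogen, one methylene away, stands C6, which carries an amino group and is double-bonded to the terminal methylene C5. The product is `[H]/[N:8]=[CH:4]/N(C)C[CH:6](N)[CH3:5]`. Two hydrogens move across. C4-H4 breaks and C6-H4 forms; N8-H8 breaks and C5-H8 forms. C4-N8 rises to a double bond, and C6-C5 drops to a single bond. The reacting atoms C4, N8, H8, C5, C6 and H4 make a ring of six at the transition state.

From the structures alone, the forecaster pictured H8 travelling as a proton to C5 and H4 travelling as a hydride to C6. It reasoned that H4 would leave readily only toward a carbon already short of electrons, and that C6 would become so only once C5 had taken up H8. The forecaster argued that the lone pair left on N8 could then push toward C4 and help to expel H4. N8-H8 was therefore expected to change before C5-H8, with the hydride transfer expected in a second phase, so the path should run in two stages. The forecaster judged that a product lying below the reactant would pull the transition state toward the reactant side, but that the two phases would keep it near the middle, and it guessed central. For the barrier it expected the cost of a cyclic hydrogen transfer with charge separation in the middle.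

Now along the path. Two conventions come in here: unless something else is named, an energy here is an electronic energy at B3LYP-D3(BJ)/def2-SVP in the gas phase, and a barrier is counted from the minimum at the reactant end of the path, and the bond orders are of Wiberg's kind, in the IAO basis. What to look at near the reactant end is how close each hydrogen already stands to the carbon that will receive it: at 2% of the stretch of the path in which the bonds change the electronic energy at B3LYP-D3(BJ)/def2-SVP in the gas phase is 21.5 kcal/mol above the minimum at the reactant end of the path, with C6-H4 at 2.12 Å (bond order 0.02), C5-H8 at 1.83 Å (0.08), C4-H4 at 1.11 Å (0.90), N8-H8 at 1.03 Å (0.84).

Which of the hydrogens moves ahead of the other? As to the carbon ends of the two transfers, along the path C5-H8 changes before C6-H4. Seen from the bonds being given up, along the path C4-H4 lags behind N8-H8. On the proton's own two bonds, the blind forecast that N8-H8 would change before C5-H8 along the path stays open: the calculation does not settle it. The forecast that the path would run in two stages does not hold: the path runs in one stage.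

Where does the top of the hill lie? The transition state comes at 45% of the stretch of the path in which the bonds change. Concerning that position, the blind forecast that the transition state would be central holds: judged by how far the bond changes have come, the transition state is central.

Past the top, the thing to check is where H4 and H8 stand relative to their old partners C4 and N8 and their new carbons: at 97% of the stretch of the path in which the bonds change the electronic energy at B3LYP-D3(BJ)/def2-SVP in the gas phase is 20.2 kcal/mol above the minimum at the reactant end of the path, with C6-H4 at 1.11 Å (bond order 0.88), C5-H8 at 1.08 Å (0.90), C4-H4 at 1.85 Å (0.05), N8-H8 at 1.91 Å (0.05).

That leaves the height of the climb. The path's own level yields a 56.7 kcal/mol barrier in electronic energy above the minimum at the reactant end of the path at B3LYP-D3(BJ)/def2-SVP in the gas phase. A single-point energy on the same geometries comes out as a 63.0 kcal/mol barrier in electronic energy above the minimum at the reactant end of the path at ωB97M-V/def2-TZVP//B3LYP-D3(BJ)/def2-SVP in the gas phase. For the height, the blind forecast of 30.0 kcal/mol for the barrier in electronic energy above the minimum at the reactant end of the path at B3LYP-D3(BJ)/def2-SVP in the gas phase lies 26.7 kcal/mol under the calculated value.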